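In the reactant `[H]/N=[C:8](/N)[C:2](=C=C)/[C-:6]=[O+:9]\[H]` the carbon C2 carries three things: the amidine carbon C8, the cumulated two-carbon chain that ends in a methylene group, and the carbon C6, which is drawn with a formal negative charge next to the protonated oxygen O9 with its formal positive charge. C8 in turn bears an imine nitrogen and an amino group. In the product `[H]/N=[C:8](/N)[C:6]([OH:9])=[C:2]=C=C` the same amidine carbon stands on C6, O9 is an ordinary hydroxyl oxygen, and C2 has become an inner atom of a chain of cumulated double bonds. The whole step is written as `[H]/N=[C:8](/N)[C:2](=C=C)/[C-:6]=[O+:9]\[H]>>[H]/N=[C:8](/N)[C:6]([OH:9])=[C:2]=C=C`.

Reading the two drawings against each other, C6-C8 forms and C8-C2 breaks. The amidine group thus moves from one carbon to its neighbour, and the reacting atoms C2, C6 and C8 form a ring of three atoms at the transition state. What remains open is the timing. Does the migrating carbon let go of C2 while it takes hold of C6, or is one of these events separate from the other? How far from each carbon does C8 stand at the saddle point?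

On the timing, the computed path shows that along the path C8-C2 and C6-C8 change together, and along the path the bonds change in one stage. For the geometry, the starting value is a C8-C2 distance of 1.50 Å at the reactant end of the path. In the optimised saddle point, C6-C8 at the transition state, 1.86 Å, is longer than C8-C2, 1.76 Å.

Distances alone do not say how much bonding remains. For what comes next, the bond orders are of Wiberg's kind, in the IAO basis and the charges are IAO charges, at B3LYP-D3(BJ)/def2-SVP. The analysis assigns a bond order of 0.43 for C6-C8 at the transition state and a bond order of 0.53 for C8-C2. Expressed as progress, on average the two forming and breaking bonds stand at 43% of their change in bond order, and the saddle point is central.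

Does the migrating carbon change its charge on the way? The calculation has C8 with a charge of 0.27 e at the reactant end of the path and C8 with a charge of 0.31 e at the transition state.

How high is the saddle point, and where does the step end? Here energies are given in electronic energy at M06-2X/def2-TZVP//B3LYP-D3(BJ)/def2-SVP in the gas phase, unless something else is named, and a barrier is counted from the minimum at the reactant end of the path. The shift of the amidine group has a barrier in electronic energy above the minimum at the reactant end of the path at M06-2X/def2-TZVP//B3LYP-D3(BJ)/def2-SVP in the gas phase that comes to 32.9 kcal/mol. The path ends with a reaction energy of -38.0 kcal/mol in electronic energy between the minima at the two ends of the path at M06-2X/def2-TZVP//B3LYP-D3(BJ)/def2-SVP in the gas phase.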